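The reaction as drawn is `C[C:2](O)=[C:1](C)C.N[CH:7]=[O:6]>>C[C@@:2]1(O)[C@@H:7](N)[O:6][C:1]1(C)C`. This step is classed by the bonds that change in it: a carbon-carbon bond forms, a carbon-oxygen bond forms, a carbon-carbon double bond becomes a single bond and a carbon-oxygen double bond becomes a single bond; the other members are steps that start from two molecules, taken from a public data set and computed anew, that share this pattern. In the steps of one class the same bonds change and the same ones share an atom; the members have at most 10 non-hydrogen atoms.

Two bonds have to be made, C2-C7 and C1-O6, and none has to be broken outright: C2-C1 drops to a single bond, and C7-O6 drops to a single bond. The enol `C[C:1](C)=[C:2](C)O` holds the carbon-carbon double bond between C2 and C1, two carbons that carry no hydrogen. C2 carries a methyl group and the hydroxyl group, and C1 carries two methyl groups. The other molecule, `N[CH:7]=[O:6]`, is formamide. Its carbonyl carbon C7 carries one hydrogen and the amino group, and its carbonyl oxygen O6 is bonded to C7 alone. C2 is the partner of C7, and C1 is the partner of O6. At the saddle point the reacting atoms C1, C2, C7 and O6 form a ring of four atoms. The product, `C[C:1]1(C)[O:6][C@H:7](N)[C@@:2]1(C)O`, is an oxetane, with a new four-membered ring that runs through C2, C7, O6 and C1. O6 is now the ring oxygen, bonded to C7 and C1. C2 bears its methyl and hydroxyl groups beside two ring bonds, C7 bears its hydrogen and amino group, and C1 bears its two methyl groups; C2 and C7 are stereocentres as drawn.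

The two barriers are taken from the separated molecules; one level serves throughout, B3LYP-D3(BJ)/def2-SVP in the gas phase, for geometries and harmonic frequencies too; in this class two molecules meet at the saddle point. The zero-point energy is the vibrational energy left at absolute zero; the saddle point's share less the starting point's is added to the electronic barrier. With zero-point energy the barrier of this step reads 54.0 kcal/mol, in electronic energy 53.1 kcal/mol: they differ by the correction, +0.9 kcal/mol. Counted over 181 of the class's steps, the correction has a median of +1.0 kcal/mol; the middle four fifths reach from +0.1 kcal/mol to +2.0 kcal/mol; the step told here lies inside that range. To estimate a further step of this class, add 1.0 kcal/mol to its electronic barrier and expect to be within 1.0 kcal/mol, as for at least four in five counted steps. Tried on this step: 53.1 kcal/mol and 1.0 kcal/mol add up to 54.1 kcal/mol; the calculation gives 54.0 kcal/mol: 0.1 kcal/mol off, inside the margin.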